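Drawn out, the reaction is `c1(c([CH:9]=[O:1])c(=O)c2cc(ccc2o1)Cl)Nc1ccccc1.O=[C:5]([C@H]1[N:2]([C:8]2CCCC[CH:11]=2)CCC1)[OH:7]>>[C:5]([C@H]1/[N+:2](CCC1)=[C:8]1/[C@@H:11](CCCC1)[C@@H:9]([OH:1])c1c(c2cc(ccc2oc1Nc1ccccc1)Cl)=O)(=O)[O-:7]`. On the left, C9 is an aldehyde carbon double-bonded to O1, and it sits on a ring carbon whose neighbours are the ring ketone carbon and a carbon bearing a phenylamino group. In the enamine, C11 is a ring carbon double-bonded to C8, and C8 carries N2, the proline nitrogen. The carboxylic acid, with C5, O7 and H7, stands on the ring carbon next to N2. What happens here is an addition of a proline enamine to an aldehyde. C9-C11 forms, O1-H7 forms and H7-O7 breaks. C8-C11 drops to a single bond, N2-C8 becomes double and O1-C9 becomes a single bond. The product carries a positive charge on N2 and a negative charge on O7.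

The forecaster reasoned that the acid would hand H7 to O1 within the step, and that this would spare the molecule a bare alkoxide. That hand-over should keep the barrier modest. The forecaster judged that the ring should make the aldehyde carbon keener for attack, while the phenylamino group should push back and cost something. The forecaster expected the attraction between the two partners in the gas phase to pull the saddle point down toward the energy of the separate molecules. The forecaster argued that separated charges would cost the product dearly in the gas phase. It reasoned that a compact ion pair and contacts around the new hydroxyl group would recover part of that cost. The forecaster concluded that trading a carbonyl double bond for a new carbon-carbon single bond should leave the step downhill.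

The neural network potential OrbMol v2 provided both geometries and energies. In what comes next, gas-phase electronic energy is meant, measured from the separated molecules, where nothing else is named. The calculation gives the step a barrier of 2.4 kcal/mol, in electronic energy, above the separated molecules. The blind forecast of 4.0 kcal/mol for the barrier in electronic energy above the isolated molecules ended up 1.6 kcal/mol too high. The path started from a single initial conformer.

The treatment of low modes after Grimme gives each vibration an entropy between that of a harmonic oscillator and that of a free rotor, closer to the rotor the softer the vibration, while zero-point energy and enthalpy stay harmonic. In free energy (Grimme's treatment of low modes, 1 atm and 298 K), the barrier from the separated molecules is 16.0 kcal/mol above its value in electronic energy. The step then carries a barrier of 18.4 kcal/mol, in free energy, above the separate molecules.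

A barrier can be counted from a second place as well: the two molecules bound to each other. Here counting from the complex of the two partners instead of the separated molecules puts 13.0 kcal/mol on the electronic barrier. The step then has a barrier of 15.4 kcal/mol, in electronic energy, above the complex of both partners. The matching free-energy figure is a barrier of 16.4 kcal/mol, in free energy, above the complex of both partners.

The step shows a -10.1 kcal/mol reaction energy, in electronic energy, between the isolated, relaxed molecules of both sides. The blind forecast of -10.0 kcal/mol for the reaction energy in electronic energy between the separate, relaxed molecules of both sides lay 0.1 kcal/mol too high. The calculation also reports a 3.0 kcal/mol reaction energy, in electronic energy, from start to end of the path (from the complex, not from the isolated molecules). The potential approximates ωB97M-V/def2-TZVPD. To agree with DFT on similar steps, the energy of the saddle point was lowered by three tenths of a kcal/mol. Zero-point energy is left out of the electronic energies, and a hydrogen moves in this step. A hydrogen bond that is not drawn joins a hydrogen on nitrogen of the substrate to O1 at all three points.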